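Let us begin with what the forecaster has in front of it and what it lacks. It has the two drawn molecules, the product, and the list of bonds that change. It has no geometry, no energy and no bond order. We put the same drawing on the board: `[H]/N=[CH:9]\C.C[C:1](N)=[O:7]>>[H]/N=[C:9](\C)[C@:1](C)(N)[OH:7]`. To fix the names, partner A is `[H]/N=[CH:9]\C`, which bears H9 and C9, and partner B is `C[C:1](N)=[O:7]`, which bears C1 and O7. Reading the drawing, C1-C9 forms, O7-H9 forms and C9-H9 breaks. The atoms C9, H9, O7 and C1 are the ones that have to come near each other, and nothing else is drawn that might carry the hydrogen across.

Now the reasoning of the forecaster, briefly. The forecaster pictured the hydrogen travelling inside a tight ring of four atoms, and it reasoned that such a bent route should be costly. The forecaster argued that the imine carbon should have no appetite for attacking a carbonyl carbon. It reasoned that the amino group next to the carbonyl should make C1 a poor target and, mistakenly, that it should make O7 an indifferent acceptor for the hydrogen; in fact donation from the amino group makes O7 more basic. From these points the forecaster concluded that the barrier should be very high for an uncatalysed transfer of this kind. The forecaster thought that the step should cost energy overall, and it inferred that the transition state would lie toward the product side, that is, late. In the forecaster's view the two carbons would wait until the hydrogen shift was largely done. The forecaster expected C9-H9 to be considerably stretched and O7-H9 to be already short at the top of the path.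

We turn to the calculation, and we start with geometry. In the optimised saddle point the reacting atoms form a ring of four atoms. We take the hydrogen's old bond as our starting question. The reactant end has C9-H9 at 1.10 Å at the reactant end of the path, and the saddle point has C9-H9 at 1.95 Å at the transition state. For this distance, the forecast of 1.45 Å for C9-H9 is 0.50 Å shorter than the calculated value. Next we look at where the hydrogen is going. The computed structure shows O7-H9 at 1.01 Å, to be set beside O7-H9 at 0.97 Å at the product end of the path. The blind forecast of 1.20 Å for O7-H9 at the transition state is 0.19 Å longer than the calculated value. The carbon-carbon contact completes the ring: we find C1-C9 at 2.62 Å, against C1-C9 at 1.55 Å at the product end of the path.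

Lengths tell us where the atoms are; for how much bonding there is we need another measure, and a convention for it: by bond order is meant the Wiberg bond order in the IAO basis, by charge the IAO charge, at B3LYP-D3(BJ)/def2-SVP. With that settled, C9-H9 stands at 83% of its change in bond order at the transition state, and O7-H9 stands at 74% of its change in bond order. For the carbon-carbon bond, C1-C9 stands at 17% of its change in bond order. As to the sequence, along the path C9-H9 and O7-H9 change together, and along the path C1-C9 lags behind O7-H9. The charges on the carbon that gives up its hydrogen are worth writing down as a pair: the calculation has a charge of 0.06 e on C9 at the reactant end of the path and a charge of -0.20 e on C9 at the transition state. Averaging over the ring, the three forming and breaking bonds have made 58% of their change in bond order on average. On the question of where the saddle point lies along the path, the blind forecast that the transition state would be late does not hold: the saddle point is central.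

Only now do we ask how high it all sits. One convention goes on the board: energies are given in electronic energy at ωB97M-V/def2-TZVP//B3LYP-D3(BJ)/def2-SVP in the gas phase, unless something else is named, and a barrier is counted from the complex of the two partners. Between the ends of the path the calculation finds an 8.4 kcal/mol reaction energy in electronic energy between the minima at the two ends of the path at ωB97M-V/def2-TZVP//B3LYP-D3(BJ)/def2-SVP in the gas phase. We can also ask where the cost arises, partner by partner: the 78.2 kcal/mol of electronic energy to distort partner A, the 15.4 kcal/mol of electronic energy to distort partner B and the electronic interaction energy of -28.0 kcal/mol between them add up to the barrier of 65.6 kcal/mol in electronic energy above the separated molecules at B3LYP-D3(BJ)/def2-SVP in the gas phase. That leaves the height of the saddle point itself, which comes out as a barrier of 76.2 kcal/mol in electronic energy above the complex of the two partners at ωB97M-V/def2-TZVP//B3LYP-D3(BJ)/def2-SVP in the gas phase. Against this number, the blind forecast of 60.0 kcal/mol for the barrier in electronic energy above the complex of the two partners at ωB97M-V/def2-TZVP//B3LYP-D3(BJ)/def2-SVP in the gas phase lies 16.2 kcal/mol under the calculated value.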